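Begin with the groups at the reacting atoms in `C[C:1](=[O:6])[CH:3]=[C:7]=[O:9].FC[C:10]#[CH:8]>>C[c:1]1[o:6][cH:8][c:10](CF)[c:7](=[O:9])[cH:3]1`. On the left, C1 carries a methyl group and a double bond to O6, and its other neighbour is C3, which bears one hydrogen. C3 is double-bonded to C7, and C7 is double-bonded to O9, which makes up the ketene end of the molecule. The partner has a triple bond between C8 and C10: C8 bears a hydrogen, C10 a fluoromethyl group. The step drawn here, read from left to right, is a [4+2] cycloaddition of an alpha-oxoketene with an alkyne to a 4H-pyran-4-one. What is new on the product side? Two bonds: O6-C8 forms, and C7-C10 forms. Which atoms does that tie into a ring? C1, O6, C8, C10, C7 and C3, a ring of six with O6 as its one oxygen. And which bonds are gone? None is lost outright, but several change as drawn. O6-C1 drops to a single bond, C3-C7 drops to a single bond, and C1-C3 rises to a double bond. The triple bond C8-C10 becomes a double bond. In the product, you find the methyl group on C1, the fluoromethyl group on C10, and O9 as the carbonyl oxygen on C7. Electronic energies in the gas phase are used throughout; reaction energies are differences between the separate, relaxed molecules of the two sides; only the level of the energy changes: the geometries are those of B3LYP-D3(BJ)/def2-SVP. This step's reaction energy is -62.0 kcal/mol at B3LYP/def2-SVP and -67.9 kcal/mol at B3LYP-D3(BJ)/def2-SVP: the reaction energy shifts by -5.9 kcal/mol. In this class, with 277 steps counted, the same change of level shifts the reaction energy by -6.0 kcal/mol in the median, by -7.2 kcal/mol to -4.8 kcal/mol in eight of ten; this step, one of those counted, lies inside that span. For a further step of this class, the estimate of the reaction energy at B3LYP-D3(BJ)/def2-SVP is the value at B3LYP/def2-SVP less 6.0 kcal/mol, usually to within 1.2 kcal/mol, that span's farthest reach from its median; the margin is on the shift between the two levels alone, not on how accurate either level is. This step by the rule: -62.0 kcal/mol less 6.0 kcal/mol comes to -68.0 kcal/mol; the calculation at B3LYP-D3(BJ)/def2-SVP has -67.9 kcal/mol; 0.1 kcal/mol apart, inside the margin.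

How often such an estimate holds was counted on some computed cases of the class; for further cases it may hold less often.

B3LYP-D3(BJ)/def2-SVP puts this step's reaction energy too low: on the same geometries ωB97M-V/def2-TZVP gives -60.4 kcal/mol.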